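Start with the groups on and next to the reacting atoms, as you can read them in this reaction: `OC/[CH:1]=[CH:3]/[O:6][CH2:5][CH:7]=[CH2:9]>>OC[C@H:1]([CH2:9][CH:7]=[CH2:5])[CH:3]=[O:6]`. As drawn, from left to right, this step is a Claisen-type [3,3]-sigmatropic rearrangement of an allyl vinyl or allyl aryl ether, sulfide or amine. What sits where in the reactant? C1 bears one hydrogen and a hydroxymethyl group, and no other reacting atom carries a group beyond hydrogen. C3, its partner in the double bond, bears one hydrogen and the ether oxygen O6. The hydroxymethyl group and O6 are drawn on opposite sides of the C1-C3 double bond. Beyond O6 stands the allyl group: C5 is a methylene carbon, C7 bears one hydrogen, and C9 is the methylene end of the C7-C9 double bond. Which atoms must meet? Trace the chain from C1 through C3, O6, C5 and C7 to C9: its two ends are the two carbons that bond. C1-C9 forms, and O6-C5 breaks. The other four bonds change order: C3-O6 rises to a double bond, C5-C7 rises to a double bond, C1-C3 drops to a single bond, and C7-C9 drops to a single bond. At the saddle point these reacting atoms form a ring of six atoms, in a boat shape. What is new in the product? C3 now bears a double bond to O6 and one hydrogen, an aldehyde group, and C5 and C7 share a terminal double bond. C1 now bears four different groups: hydrogen, the hydroxymethyl group, the aldehyde group and the allyl group through C9, and it is drawn as a stereocentre with a defined configuration.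

Gas phase, electronic energies, barriers from the reactant at its lowest located minimum; the geometries come from B3LYP-D3(BJ)/def2-SVP. This step's barrier is 39.8 kcal/mol at M06-2X/def2-TZVP and 38.6 kcal/mol at ωB97M-V/def2-TZVP: it moves by -1.2 kcal/mol. That move has a median of -1.1 kcal/mol in its class (2,091 steps computed alike) and runs from -1.6 kcal/mol to -0.2 kcal/mol in eight of ten: this step lies inside that span. In eight of ten or more of these steps the class's median, added to the barrier at M06-2X/def2-TZVP, gave the barrier at ωB97M-V/def2-TZVP to within 0.9 kcal/mol: on a next step of the class computed alike allow for that much. Tried on this step: 38.7 kcal/mol expected, 38.6 kcal/mol found at ωB97M-V/def2-TZVP: off by 0.1 kcal/mol, inside the allowance.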